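`COC(=O)[c:1]1[n:5][n:8][n:4](-c2ccc(C#N)cc2)[n:2]1`

How high is the barrier of the step below, and how does the quoted number depend on the kind of energy and on the starting point of the count?

The ester group sits on C1 and the cyanophenyl group on N4. The reactant holds a five-membered ring of one carbon and four nitrogen atoms. Within it, C1 and N4 are joined through N2 on one side and through N5 and N8 on the other. The step as drawn is `COC(=O)[c:1]1[n:5][n:8][n:4](-c2ccc(C#N)cc2)[n:2]1>>COC(=O)[C:1]#[N+:2][N-:4]c1ccc(C#N)cc1.[N:5]#[N:8]`.

As drawn, from left to right, this step is a loss of dinitrogen from a 2,5-disubstituted tetrazole to a nitrile imine.

The bonds C1-N5 and N4-N8 break, N5 and N8 leave as dinitrogen, and the chain of C1, N2 and N4 remains, with the ester group and the cyanophenyl group at its ends.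

From the structures, one would expect opening this ring to cost real energy despite the stability of dinitrogen. The forecaster reasoned that rings of this kind should need strong heating to lose dinitrogen. It reasoned that the ester group should stabilise the dipole and slightly weaken the ring bonds. The cyanophenyl group should spread the negative charge developing on N4 into the aryl ring and onto the cyano group. Both effects were thought to bring the barrier somewhat below that of an unsubstituted parent. For the reaction energy, the forecaster reasoned that the strong triple bond of dinitrogen would only partly repay the lost ring and the high-energy dipole. It concluded that the step should be uphill in electronic energy, with the two groups keeping it from being strongly so.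

The level is ωB97M-V/def2-TZVP//B3LYP-D3(BJ)/def2-SVP in the gas phase and the energies are given in electronic energy, unless something else is named; a barrier is counted from the reactant at its lowest located minimum.

The calculation finds a barrier in electronic energy above the reactant at its lowest located minimum at ωB97M-V/def2-TZVP//B3LYP-D3(BJ)/def2-SVP in the gas phase that comes to 42.5 kcal/mol. The blind forecast of 38.0 kcal/mol for the barrier in electronic energy above the reactant at its lowest located minimum at ωB97M-V/def2-TZVP//B3LYP-D3(BJ)/def2-SVP in the gas phase came out 4.5 kcal/mol too low.

Now the kinds of energy, one at a time. Zero-point energy is the vibrational energy that a molecule keeps even at absolute zero. Including it yields a barrier in electronic energy with zero-point energy above the reactant at its lowest located minimum at ωB97M-V/def2-TZVP//B3LYP-D3(BJ)/def2-SVP in the gas phase that comes to 38.8 kcal/mol. Enthalpy comes next, with a barrier in enthalpy above the reactant at its lowest located minimum at ωB97M-V/def2-TZVP//B3LYP-D3(BJ)/def2-SVP in the gas phase that comes to 39.6 kcal/mol. Free energy then gives a barrier in free energy (harmonic, 1 atm) above the reactant at its lowest located minimum at ωB97M-V/def2-TZVP//B3LYP-D3(BJ)/def2-SVP in the gas phase that comes to 37.4 kcal/mol. The treatment of the low modes brings a barrier in free energy (low modes after Grimme, 1 atm) above the reactant at its lowest located minimum at ωB97M-V/def2-TZVP//B3LYP-D3(BJ)/def2-SVP in the gas phase that comes to 37.7 kcal/mol. The standard state enters with a barrier in free energy (harmonic, 1 M) above the reactant at its lowest located minimum at ωB97M-V/def2-TZVP//B3LYP-D3(BJ)/def2-SVP in the gas phase that comes to 37.4 kcal/mol. The low-mode treatment on that standard state leaves a barrier in free energy (low modes after Grimme, 1 M) above the reactant at its lowest located minimum at ωB97M-V/def2-TZVP//B3LYP-D3(BJ)/def2-SVP in the gas phase that comes to 37.7 kcal/mol.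

The starting point of the count is the remaining question. For the other zero, the calculation has a barrier in electronic energy above the minimum at the reactant end of the path at ωB97M-V/def2-TZVP//B3LYP-D3(BJ)/def2-SVP in the gas phase that comes to 42.5 kcal/mol.

The step leads to the two products. The path ends with a 16.2 kcal/mol reaction energy in electronic energy between the minima at the two ends of the path at ωB97M-V/def2-TZVP//B3LYP-D3(BJ)/def2-SVP in the gas phase. Beside it stands a 13.1 kcal/mol reaction energy in electronic energy between the minima at the two ends of the path at B3LYP-D3(BJ)/def2-SVP in the gas phase. Then comes an 18.1 kcal/mol reaction energy in electronic energy between the separate, relaxed molecules of the two sides at ωB97M-V/def2-TZVP//B3LYP-D3(BJ)/def2-SVP in the gas phase. The blind forecast of 14.0 kcal/mol for the reaction energy in electronic energy between the separate, relaxed molecules of the two sides at ωB97M-V/def2-TZVP//B3LYP-D3(BJ)/def2-SVP in the gas phase came out 4.1 kcal/mol too low.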